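In `N/[C:6](C[C:3](O)=[O:1])=[CH:9]\O>>N[C@:6]12C[C@@:3]1(O)[O:1][C@@H:9]2O`, an amino group sits on C6 and a hydroxyl group on C9, the two ends of a carbon-carbon double bond, while C3 is the carbon of a carboxylic acid group, double-bonded to O1 and bearing a hydroxyl group of its own. The class of this step gathers steps that start from one molecule, drawn from a public data set and recomputed alike, in each of which, as here, a carbon-carbon bond forms, a carbon-oxygen bond forms, a carbon-carbon double bond becomes a single bond and a carbon-oxygen double bond becomes a single bond. Membership goes by the changing bonds and by which of them share an atom, not by what else the molecule bears; the largest member has 9 non-hydrogen atoms. The reactant is an open chain of four carbons, in which a methylene group links C6 to C3 and C9 carries one hydrogen. C3-C6 forms across that methylene group. C9-O1 forms, joining the alkene carbon to the carbonyl oxygen. C6-C9 drops to a single bond, and C3-O1 drops to a single bond. At the saddle point the reacting atoms C3, C6, C9 and O1 form a ring of four atoms. The product is bicyclic: a three-membered carbon ring and a four-membered ring with one oxygen share the new C3-C6 bond. C6 now bears the amino group and no hydrogen, C3 bears its hydroxyl group and the ring oxygen O1, and C9 bears hydrogen, hydroxyl and O1. The product is drawn with a defined configuration at C3, C6 and C9. Both barriers are electronic energies in the gas phase, counted from the minimum at the reactant end of the path, on geometries from B3LYP-D3(BJ)/def2-SVP. From M06-2X/def2-TZVP to ωB97M-V/def2-TZVP this step's barrier goes from 69.0 kcal/mol to 68.2 kcal/mol: by -0.8 kcal/mol. Eight of ten of the 118 steps of its class computed alike show a move between -2.7 kcal/mol and -0.7 kcal/mol, with a median of -1.8 kcal/mol: this step lies inside that span. For a next step of this class computed alike, add the class's median to its barrier at M06-2X/def2-TZVP and allow 1.1 kcal/mol either way for the barrier at ωB97M-V/def2-TZVP: it held in eight of ten or more of these steps. Left as it stands, this step's 69.0 kcal/mol at M06-2X/def2-TZVP lies 0.8 kcal/mol from its barrier at ωB97M-V/def2-TZVP; the class's median added gives a sum of 67.2 kcal/mol, 1.0 kcal/mol away: within the allowance; here the barrier at M06-2X/def2-TZVP taken as it is lies nearer than the sum. The 118 steps counted include this step.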